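Which bonds change in the step `CN(C)c1cc[c:8]([N+:5]#[C-:3])cc1>>CN(C)c1cc[c:8]([C:3]#[N:5])cc1`, what sits at its reacting atoms, and what margin belongs on a further step of the same class?

The step drawn here, read from left to right, is a rearrangement of an isocyanide to a nitrile.

C8 is a carbon of a benzene ring, flanked by two ring carbons that each bear a hydrogen. Across the ring from C8 stands a dimethylamino group, its nitrogen bonded to two methyl groups. On the reactant side, the substituent on C8 is the isocyano group: N5 is bonded to C8 and carries a formal positive charge, and C3, at the outer end, is bonded to N5 alone by a triple bond and carries a formal negative charge. On the product side, the substituent on C8 is the cyano group: C3 is bonded to C8, N5 stands at the outer end, joined to C3 by a triple bond, and neither atom carries a formal charge. The new bond is C8-C3, which forms between the ring carbon and the carbon of the group. The bond that is gone is C8-N5, which breaks.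

By reaction energy is meant the difference between the reactant and the product, each at its lowest located minimum; the two levels differ in how the energy is computed, not in the structures: the geometries are those of B3LYP-D3(BJ)/def2-SVP; the comparison is of electronic energies in the gas phase.

For this step the calculation gives a reaction energy of -20.5 kcal/mol at B3LYP-D3(BJ)/def2-SVP and of -22.3 kcal/mol at B3LYP-D3(BJ)/def2-TZVP; that is a shift of -1.8 kcal/mol.

Over 192 counted steps of this class, the same change of level shifts the reaction energy by -1.6 kcal/mol in the median, by -1.7 kcal/mol to -1.3 kcal/mol in eight of ten; this step is among those counted and lies under that span.

On a further step of the class, the estimate of the reaction energy at B3LYP-D3(BJ)/def2-TZVP is the value at B3LYP-D3(BJ)/def2-SVP less 1.6 kcal/mol, give or take 0.3 kcal/mol (how far that span reaches from its median); that margin is on the change of level alone.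

On this step: -20.5 kcal/mol less 1.6 kcal/mol gives -22.1 kcal/mol; the calculation at B3LYP-D3(BJ)/def2-TZVP has -22.3 kcal/mol, a gap of 0.2 kcal/mol, inside the margin; a step beyond the span's end nearer the median can still lie inside the margin, which is the span's longer side.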